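The question is how high the barrier of the step `CC(=O)/[CH:8]=[CH:4]\[O:3][CH2:7][C:1]#[CH:5]>>CC(=O)[C@H:8]([CH:5]=[C:1]=[CH2:7])[CH:4]=[O:3]` stands and what its transition state looks like.

The forecaster could see the structures, the bonds that change, the level and the medium, and it could see no number of the calculation. Read from left to right, O3 links C4 of the double bond C8-C4 to C7, and C7 stands next to the triple bond C1-C5. An acetyl group stands on C8. C8 and C5 are the two ends of a chain of six atoms, C8, C4, O3, C7, C1 and C5, so a ring closes when C8-C5 forms. As drawn, O3-C7 breaks, C4-O3 rises to a double bond, C8-C4 drops to a single bond, C7-C1 rises to a double bond and C1-C5 drops to a double bond. As drawn, from left to right, this step is a propargyl Claisen-type [3,3]-sigmatropic rearrangement to an allene.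

The forecaster reasoned that the acetyl group would conjugate with the double bond C8-C4 in the reactant and that this would raise the barrier somewhat. It expected the bending of the linear alkyne at C5 to keep the barrier up as well. The forecaster argued that the acetyl group should also accept electron density from C8 at the transition state. It pictured an enolate bound to a propargyl cation fragment. The forecaster inferred that O3-C7 would be already stretched at that point while C8-C5 would still be long. It guessed one value for the barrier and one length for each of these two bonds. The forecaster concluded that the transition state would be neither clearly reactant-like nor product-like but central.

For the answer, unless something else is named, an energy here is an electronic energy at ωB97M-V/def2-TZVP on geometries from B3LYP-D3(BJ)/def2-SVP in the gas phase, and a barrier is counted from the reactant at its lowest located minimum. A word on the surrounding medium comes first. Going from the gas phase to the SMD (solvation model based on density) continuum model of toluene at B3LYP-D3(BJ)/def2-SVP, in electronic energy, moves the barrier, counted from the reactant at its lowest located minimum, by 0.6 kcal/mol, which counts as about the same. Going from the gas phase to the SMD (solvation model based on density) continuum model of acetonitrile at B3LYP-D3(BJ)/def2-SVP, in electronic energy, raises the barrier, counted from the reactant at its lowest located minimum, by 1.4 kcal/mol. Between the two sides of the step, the calculation places a -19.7 kcal/mol reaction energy in electronic energy between the separate, relaxed molecules of the two sides at ωB97M-V/def2-TZVP//B3LYP-D3(BJ)/def2-SVP in the gas phase. What remains is the climb itself. Keeping the structures of the saddle point and of the minima on both sides as B3LYP-D3(BJ)/def2-SVP gave them, the barrier in electronic energy above the reactant at its lowest located minimum in the gas phase is 27.3 kcal/mol at B3LYP-D3(BJ)/def2-SVP, 29.0 kcal/mol at B3LYP/6-31G(d), 33.2 kcal/mol at ωB97X-D/def2-SVP, 32.4 kcal/mol at ωB97X-D/def2-TZVP and 31.5 kcal/mol at ωB97M-V/def2-TZVP. The blind forecast of 31.0 kcal/mol for the barrier in electronic energy above the reactant at its lowest located minimum at ωB97M-V/def2-TZVP//B3LYP-D3(BJ)/def2-SVP in the gas phase came out 0.5 kcal/mol too low, which counts as a hit.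

The saddle point behind that climb has a single imaginary frequency of 500i cm-1, and along the path the bonds change in one stage. The forming bond is the next thing to look at. Against C8-C5 at 1.52 Å at the product end of the path, the optimised saddle point has C8-C5 at 2.24 Å at the transition state. The forecast of 2.30 Å for C8-C5 came out 0.06 Å too long, which counts as a hit. For the breaking bond, the path starts from O3-C7 at 1.42 Å at the reactant end of the path, and the saddle point has O3-C7 at 1.83 Å at the transition state. The forecast of 1.98 Å for O3-C7 came out 0.15 Å too long, which counts as a hit.

There remains the look of the transition state. Bond orders are Wiberg bond orders in the IAO basis and charges are IAO charges, at B3LYP-D3(BJ)/def2-SVP. How far have the bonds come at the saddle point? The computed structure carries a C8-C5 bond order of 0.29 at the transition state and an O3-C7 bond order of 0.50. Beside them stand a C4-O3 bond order of 1.38 and a C8-C4 bond order of 1.45. On the propargyl side the structure has a C7-C1 bond order of 1.37 and a C1-C5 bond order of 2.45. C8-C5 has made 30% of its change in bond order, and O3-C7 has made 47% of its change in bond order. On average the two forming and breaking bonds stand at 38% of their change in bond order. The blind forecast that the transition state would be central does not hold: this is an early transition state.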